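A: The ring of atoms in which the bonds change comes out of this reaction: `COC(OC)/[CH:7]=[CH:3]/[O:2][CH2:6][CH:1]=[CH2:8]>>COC(OC)[C@@H:7]([CH2:8][CH:1]=[CH2:6])[CH:3]=[O:2]`. At the transition state the reacting atoms form a ring of six, C7, C3, O2, C6, C1 and C8, in a boat.

B: Take the reactant as drawn. What joins what?

A: C7 carries the carbon with the two methoxy groups and is double-bonded to C3. C3 is bonded to O2, O2 to C6 and C6 to C1, and C1 is double-bonded to the terminal methylene C8. That is an open chain of six atoms with a double bond at each end and an ether oxygen inside it.

B: Where does the new bond go, and what gives way?

A: The two chain ends are C7 and C8, and C7-C8 forms. O2-C6 breaks in the same step.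

B: That leaves four bonds along the chain. What becomes of them?

A: C3-O2 rises to a double bond, so C3 is now an aldehyde carbon and O2 a carbonyl oxygen. C7-C3 drops to a single bond. At the other end, C6-C1 rises to a double bond and C1-C8 drops to a single bond.

B: So the allyl group arrives the other way round?

A: Yes. C8 was the terminal methylene and is now the methylene bonded to C7, while C6 was bonded to oxygen and is now the terminal methylene. C7 bears a hydrogen, the carbon with the two methoxy groups, the aldehyde carbon C3 and C8, and it is drawn as a stereocentre. The two methoxy groups and their carbon stand outside the six reacting atoms, and their bonds stay as drawn.

B: How high is the barrier to this step?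

A: Each number in a solvent rests on single points at the gas-phase geometries, in electronic energy at B3LYP-D3(BJ)/def2-SVP, and is set against the gas phase; the barrier is counted from the minimum at the reactant end of the path; up to 0.5 kcal/mol counts as about the same. For this step the calculation gives a barrier of 29.7 kcal/mol in the gas phase.

B: In acetonitrile the conductor-like model lowers the barrier by 0.5 kcal/mol and SMD lowers it by 0.4 kcal/mol: both count as about the same as in the gas phase.

A: In toluene the conductor-like model lowers the barrier by 0.3 kcal/mol and SMD lowers it by 0.4 kcal/mol: both count as about the same as in the gas phase.

B: Between the two solvents in the conductor-like model the barrier differs by 0.2 kcal/mol, which counts as about the same.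

A: By charge is meant the IAO charge.

B: The labelled atoms are C7, C3, O2, C6, C1 and C8 as drawn: C7-C8 forms, O2-C6 breaks, C3-O2 and C6-C1 each rise to a double bond, and C7-C3 and C1-C8 each drop to a single bond.

A: At the transition state the labelled atoms bear 0.17 e more charge, signs aside, than at the reactant end of the path.

B: Take 100 steps computed alike whose labelled atoms bear over 0.10 e more charge, signs aside, at the transition state: acetonitrile in the conductor-like model lowers the barrier in 64 of them, leaves it about the same in 20 and raises it in 16; this step is among the 20 with about the same barrier; in SMD acetonitrile leaves this step's barrier about the same.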